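Bonds to make and break, read straight off the labels: `O=C1CC[N+:1](=[CH2:2])[N-:3]1.Clc1ccc(C[C:9]#[CH:8])cc1>>O=C1CC[N:1]2[CH2:2][CH:8]=[C:9](Cc3ccc(Cl)cc3)[N:3]12`. As drawn, from left to right, this step is a 1,3-dipolar cycloaddition of an azomethine imine to an alkyne.

New on the product side are C2-C8 and N3-C9. No atom leaves its partner. C2-N1 drops to a single bond. C8-C9 is drawn as a triple bond in the alkyne and as a double bond in the product.

Now the molecules. The azomethine imine on the left is a five-membered ring made of a carbonyl carbon, two methylene carbons and two adjacent nitrogens. N1 carries the formal positive charge and, outside the ring, the double bond to C2, a methylene end with two hydrogens. N3 carries the formal negative charge and is bonded to N1 and to the carbonyl carbon.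

The other partner is a terminal alkyne. C8 is its end carbon, with one hydrogen. C9 is the inner carbon and carries a methylene group, and that methylene links it to a benzene ring with a chlorine para to the link.

The product is neutral as drawn, with no formal charges anywhere, and it is bicyclic: two five-membered rings share the nitrogen-nitrogen bond. The new ring runs N1, C2, C8, C9, N3. In it, C2 is a methylene carbon between N1 and C8. C8 is a vinyl carbon with one hydrogen. C9 is the other vinyl carbon, and it is bonded to N3, to C8 and to the methylene group of the chlorinated side chain.

The geometries come from B3LYP-D3(BJ)/def2-SVP and stay the same at both levels; electronic energies in the gas phase are used throughout; a reaction energy is the difference between the separate, relaxed molecules of the two sides. This step's reaction energy is -64.8 kcal/mol at B3LYP-D3(BJ)/def2-SVP and -61.8 kcal/mol at ωB97M-V/def2-TZVP; the shift is +3.0 kcal/mol. Among the 448 steps counted for this class, shifts run from +0.8 kcal/mol to +3.0 kcal/mol in eight cases of ten, with a median of +1.9 kcal/mol; this step is among those counted and lies at the upper end of that span. For a further step in this class, its reaction energy at B3LYP-D3(BJ)/def2-SVP plus 1.9 kcal/mol stands for the one at ωB97M-V/def2-TZVP, allowing 1.1 kcal/mol, that span's farthest reach from its median; that margin is on the change of level alone; 1.1 kcal/mol of margin on a median of 1.9 kcal/mol is more than half: what carries to a further step is the direction of the shift more than its size. For this step the rule yields -64.8 kcal/mol plus 1.9 kcal/mol, that is -62.9 kcal/mol, against -61.8 kcal/mol at ωB97M-V/def2-TZVP; the difference, 1.1 kcal/mol, is inside the margin; the rule aside, 3.0 kcal/mol separates the value at B3LYP-D3(BJ)/def2-SVP from the value at ωB97M-V/def2-TZVP.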